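The bonds to account for in `FC(F)(F)OC[C:2](COC(F)(F)F)=[O+:8][O-:6].FC(F)C[OH:3]>>FC(F)C[O:3][C:2](COC(F)(F)F)(COC(F)(F)F)[O:8][OH:6]` are C2-O3 and O6-H3, which form, and O3-H3, which breaks. As drawn, from left to right, this step is an addition of the O-H bond of a single water or alcohol molecule across a carbonyl oxide, computed in the gas phase. Partner A is `[O-:6][O+:8]=[C:2](COC(F)(F)F)COC(F)(F)F`, which bears C2, O6 and O8, and partner B is `[OH:3]CC(F)F`, which bears O3 and H3. In partner A, C2 carries two methylene groups, each bearing a trifluoromethoxy group, and a double bond to O8; O8 has the positive formal charge and is joined to O6, which has the negative one. In partner B, O3 carries H3 and a difluoroethyl group. In the product, C2 is bonded to O3, O8 and both methylene groups, and the former H3 is bonded to O6. C2-O8 drops to a single bond.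

Three questions stand open at the saddle point: how close has O3 come to C2, where does H3 stand between O3 and O6, and how far has each bond changed? The optimised structure has 2.09 Å for C2-O3 and 1.32 Å for O6-H3 and 1.14 Å for O3-H3 at the transition state. Which oxygen is still the closer one to H3? O3-H3 at the transition state, 1.14 Å, is shorter than O6-H3, 1.32 Å. The ends of the path supply the reference lengths, with O3-H3 at 0.99 Å at the reactant end of the path, then O6-H3 at 0.97 Å at the product end of the path and C2-O3 at 1.40 Å.

The charges are IAO charges and the bond orders are of Wiberg's kind, in the IAO basis, at B3LYP-D3(BJ)/def2-SVP. How far has each bond come? C2-O3 has covered 30% of the way to its product bond order at the transition state, O6-H3 has covered 33% of the way to its product bond order, and O3-H3 has covered 30% of the way to its product bond order. Across the three bonds, the three forming and breaking bonds have made 31% of their change in bond order on average, and C2-O3, O6-H3 and O3-H3 are about equally far along at the transition state. Where on the path does this structure lie? The saddle point is early, and along the path the bonds change in one stage. Which atoms carry the motion through it? The saddle point has a single imaginary frequency of 647i cm-1. In that motion, of the stretching of the three forming and breaking bonds in the imaginary mode, O6-H3 makes up 58%, and of the stretching of the three forming and breaking bonds in the imaginary mode, C2-O3 makes up 5%.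

Energies come next. Unless the sentence names something else, read every energy as free energy (low modes after Grimme, 1 M) at B3LYP-D3(BJ)/def2-TZVP on geometries from B3LYP-D3(BJ)/def2-SVP in the gas phase and every barrier as measured from the complex of the two partners. Which pair of frontier orbitals lies closer? The gap from the HOMO of partner B to the LUMO of partner A at B3LYP-D3(BJ)/def2-SVP, 5.1 eV, is smaller than the gap from the HOMO of partner A to the LUMO of partner B at B3LYP-D3(BJ)/def2-SVP, 8.6 eV. What does it cost to bend each partner into shape? The electronic distortion energy of partner B at B3LYP-D3(BJ)/def2-SVP in the gas phase, 15.4 kcal/mol, is smaller than that of partner A, 18.1 kcal/mol. Against these costs stands an electronic interaction energy of -40.5 kcal/mol between the two distorted partners at the transition state at B3LYP-D3(BJ)/def2-SVP in the gas phase. How high is the step? The calculation places it at a 10.2 kcal/mol barrier at B3LYP-D3(BJ)/def2-TZVP//B3LYP-D3(BJ)/def2-SVP in the gas phase, in free energy (low modes after Grimme, 1 M), above the complex of the two partners. Where does the step end? The path closes with a -26.8 kcal/mol reaction energy at B3LYP-D3(BJ)/def2-TZVP//B3LYP-D3(BJ)/def2-SVP in the gas phase, in free energy (low modes after Grimme, 1 M), between the minima at the two ends of the path.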